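Start with what the drawing alone can vouch for. In `C[C@H]1[C@H](CO)[C@H:7]2[CH:9]=[CH:2][C@@H:1]1[C:8](=O)[O:3]2`, C7 carries the ring oxygen O3 and C1 carries the carbonyl carbon C8. O3 and C8 are bonded to each other, so they form a bridge across the ring. The carbon next to C1 bears a methyl group, and the carbon next to C7 bears a hydroxymethyl group. C9 and C2, joined by a double bond, link C7 to C1 by the other route.

Here is the whole change: `C[C@H]1[C@H](CO)[C@H:7]2[CH:9]=[CH:2][C@@H:1]1[C:8](=O)[O:3]2>>O=[C:8]=[O:3].C[C@H]1[C@H](CO)[CH:7]=[CH:9][CH:2]=[CH:1]1`.

As drawn, from left to right, this step is a retro-Diels-Alder loss of carbon dioxide from the bicyclic adduct of a 2-pyrone and an alkene.

Two bonds break, C1-C8 and C7-O3. C1-C2 and C9-C7 rise to a double bond, and C2-C9 drops to a single bond. O3-C8 rises to a double bond in the carbon dioxide that leaves.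

What should happen, from these structures alone? The forecaster expected a single transition state and a path in one stage. It reasoned that stretching C7-O3 would build carboxylate-like character on the leaving bridge and allyl-like delocalization over C7, C9 and C2. C1-C8 was thought to be the stiffer bond. It would lengthen later, as the leaving fragment straightened. The forecaster concluded that C7-O3 would run ahead of C1-C8. The forecaster argued that products lying below the reactant would keep the transition state from being late, and it pictured that state as central. The forecaster also reasoned that this loss of the bridge should need heating.

Now the calculation, on its own terms. The setting, unless another is named: electronic energy, B3LYP-D3(BJ)/def2-SVP, the gas phase, with a barrier measured from the minimum at the reactant end of the path. Bond orders are Wiberg bond orders in the IAO basis.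

How do C1-C8 and C7-O3 stand at the start of the stretch? The point at 1% of the stretch of the path in which the bonds change has an electronic energy at B3LYP-D3(BJ)/def2-SVP in the gas phase of 6.6 kcal/mol above the minimum at the reactant end of the path, with 1.52 Å for C1-C8 (bond order 0.93), 1.62 Å for C7-O3 (0.81).

Where does the transition state lie? The transition state lies at 52% of the stretch of the path in which the bonds change. The blind forecast that the transition state would be central holds: judged by how far the bond changes have come at the transition state, 54% on average (under 40% early, over 60% late), the transition state is central; the per cent of the stretch says where it lies on the way, which is another measure.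

Which of C7-O3 and C1-C8 moves first? The blind forecast that C7-O3 would change before C1-C8 along the path holds: along the path C7-O3 changes before C1-C8. C7-O3 is half changed at 36% of the stretch of the path in which the bonds change, and C1-C8 is half changed at 63% of that stretch. C7-O3 is further along than C1-C8 at the transition state. Then the shape of the path: the blind forecast that the path would run in one stage holds: along the path the bonds change in one stage.

How high is the barrier that C7-O3 and C1-C8 must cross? The climb comes out as a 38.3 kcal/mol barrier above the minimum at the reactant end of the path, in electronic energy at ωB97M-V/def2-TZVP//B3LYP-D3(BJ)/def2-SVP in the gas phase, and beside it stands a 30.4 kcal/mol barrier above the minimum at the reactant end of the path, in electronic energy at B3LYP-D3(BJ)/def2-SVP in the gas phase. The blind forecast of 30.0 kcal/mol for the barrier in electronic energy above the minimum at the reactant end of the path at B3LYP-D3(BJ)/def2-SVP in the gas phase proved 0.4 kcal/mol too low, which counts as a hit.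

What remains of C1-C8 and C7-O3 at a point past the saddle? The point at 75% of the stretch of the path in which the bonds change has an electronic energy at B3LYP-D3(BJ)/def2-SVP in the gas phase of 24.3 kcal/mol above the minimum at the reactant end of the path, with 2.03 Å for C1-C8 (bond order 0.29), 2.46 Å for C7-O3 (0.06).

From the point at 75% of that stretch the energy has 33.1 kcal/mol yet to fall to the minimum at the product end of the path. The calculation gives a reaction energy that comes to -8.8 kcal/mol between the minima at the two ends of the path, in electronic energy at B3LYP-D3(BJ)/def2-SVP in the gas phase.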